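`C1CC1[C:8]#[N+:6][O-:7].N#C/[CH:9]=[CH:3]/Cl`

The ring in which the bonds change is the ring of reacting atoms at the saddle point: five atoms, read round as C8, N6, O7, C3, C9 and back to C8. The reaction as drawn: `C1CC1[C:8]#[N+:6][O-:7].N#C/[CH:9]=[CH:3]/Cl>>N#C[C@H:9]1[C:8](C2CC2)=[N:6][O:7][C@@H:3]1Cl`.

Three of those atoms come from the nitrile oxide `[O-:7][N+:6]#[C:8]C1CC1`, where C8 is triple-bonded to N6 and N6 is single-bonded to O7, with a positive formal charge on N6 and a negative one on O7. C8 also bears the cyclopropyl group. The other two come from the alkene `N#C/[CH:9]=[CH:3]/Cl`, where C9 bears the cyano group, C3 bears the chlorine, and each carries one hydrogen. The cyano group and the chlorine stand trans across the double bond as drawn.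

Which end meets which? Reading the labels in the product `N#C[C@H:9]1[C:8](C2CC2)=[N:6][O:7][C@@H:3]1Cl`, C8 is bonded to C9 and O7 is bonded to C3. So the carbon end of the three-atom unit goes to the cyano-bearing carbon, and the oxygen end goes to the chlorine-bearing carbon. Two bonds form, C8-C9 and O7-C3, in the same step.

Counting by the drawing: the reactant side has a triple bond at C8-N6 and a double bond at C9-C3, and the product side has a double bond at C8-N6 and a single bond at C9-C3. N6 keeps C8 and O7 as its neighbours on both sides. O7 gains C3 as a second neighbour, and the product as drawn carries no formal charges. C3 now holds chlorine, O7, C9 and hydrogen; C9 holds the cyano group, C8, C3 and hydrogen, so both are stereocentres as drawn. The cyano group and the cyclopropyl group stand on ring atoms and keep their own bonds as drawn.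

How high is the barrier to this step?

Each number in a solvent rests on single points at the gas-phase geometries, in electronic energy at B3LYP-D3(BJ)/def2-SVP, and is set against the gas phase; the barrier is counted from the complex of the two partners; up to 0.5 kcal/mol counts as about the same. The calculation gives this step a barrier of 18.2 kcal/mol in the gas phase. In acetonitrile the conductor-like model lowers the barrier by 2.5 kcal/mol and SMD lowers it by 2.7 kcal/mol. In toluene the conductor-like model lowers the barrier by 1.4 kcal/mol and SMD lowers it by 0.6 kcal/mol. Acetonitrile leaves the barrier 1.1 kcal/mol below where toluene leaves it, both in the conductor-like model. The charges are IAO charges. The labelled atoms are C8, N6 and O7 of `[O-:7][N+:6]#[C:8]C1CC1` and C9 and C3 of `N#C/[CH:9]=[CH:3]/Cl` as drawn; at them C8-C9 and O7-C3 form, C8-N6 goes from triple to double, and C9-C3 drops to a single bond. At the transition state the labelled atoms bear 0.15 e less charge, signs aside, than at the reactant end of the path. In every 100 steps computed alike whose labelled atoms bear over 0.10 e less charge, signs aside, at the transition state, acetonitrile in the conductor-like model lowers the barrier in 31, raises it in 33 and leaves it about the same in 36: this step belongs to the 31 with the lower barrier; in SMD acetonitrile lowers this step's barrier.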